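In `c1coc(/[CH:4]=[CH:9]/[O:5][CH2:3][CH:2]=[CH2:1])c1` an ether oxygen, O5, joins an allyl group (C3, C2, C1) to a vinyl group (C9, C4). C4 also carries a furan ring, and the C4-C9 double bond is drawn next to that ring. C1 is an unsubstituted methylene end.

Which bonds must change to reach `c1coc([C@@H:4]([CH2:1][CH:2]=[CH2:3])[CH:9]=[O:5])c1`? C4-C1 forms and O5-C3 breaks. C9-O5 rises to a double bond and C3-C2 rises to a double bond, while C4-C9 drops to a single bond and C2-C1 drops to a single bond. In the product C4 has four single bonds and C9 belongs to an aldehyde group. At the saddle point the reacting atoms form a ring of six atoms, in the boat shape.

How would the energies look from the structures alone? The forecaster reasoned that the new carbonyl group should make the step release energy. It thought that the lost conjugation between the furan ring and the vinyl group would take back some of that release. For the barrier, the forecaster assumed a chair value for the parent ether, expected the furan ring to trim it slightly, and expected the boat shape to add a penalty from eclipsing and flagpole repulsion.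

One convention before any energy: what follows is electronic energy at ωB97M-V/def2-TZVP on geometries from B3LYP-D3(BJ)/def2-SVP in the gas phase wherever nothing else is named, with each barrier counted from the reactant at its lowest located minimum. For this boat saddle point the calculation gives a barrier in electronic energy above the reactant at its lowest located minimum at ωB97M-V/def2-TZVP//B3LYP-D3(BJ)/def2-SVP in the gas phase that comes to 37.3 kcal/mol. The blind forecast of 31.0 kcal/mol for the barrier in electronic energy above the reactant at its lowest located minimum at ωB97M-V/def2-TZVP//B3LYP-D3(BJ)/def2-SVP in the gas phase lies 6.3 kcal/mol under the calculated value. On the reaction energy, the blind forecast of -16.5 kcal/mol for the reaction energy in electronic energy between the separate, relaxed molecules of the two sides at ωB97M-V/def2-TZVP//B3LYP-D3(BJ)/def2-SVP in the gas phase lies 2.6 kcal/mol under the calculated value.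

What does the kind of energy do to this barrier? Zero-point energy is the vibrational energy that a molecule keeps even in its lowest vibrational state. With that term included, going from electronic energy to electronic energy with zero-point energy at B3LYP-D3(BJ)/def2-SVP in the gas phase lowers the barrier, counted from the reactant at its lowest located minimum, by 1.9 kcal/mol. One kind further, going from electronic energy to enthalpy at B3LYP-D3(BJ)/def2-SVP in the gas phase lowers the barrier, counted from the reactant at its lowest located minimum, by 2.1 kcal/mol. The free-energy version is a barrier in free energy (harmonic, 1 atm) above the reactant at its lowest located minimum at ωB97M-V/def2-TZVP//B3LYP-D3(BJ)/def2-SVP in the gas phase that comes to 36.0 kcal/mol. Changing the treatment of the low modes yields a barrier in free energy (low modes after Grimme, 1 atm) above the reactant at its lowest located minimum at ωB97M-V/def2-TZVP//B3LYP-D3(BJ)/def2-SVP in the gas phase that comes to 35.8 kcal/mol. The other standard state leaves a barrier in free energy (low modes after Grimme, 1 M) above the reactant at its lowest located minimum at ωB97M-V/def2-TZVP//B3LYP-D3(BJ)/def2-SVP in the gas phase that comes to 35.8 kcal/mol.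

What do other levels make of the same geometries? With the saddle point and the minima on both sides kept as optimised at B3LYP-D3(BJ)/def2-SVP, the barrier in electronic energy above the reactant at its lowest located minimum in the gas phase comes to 30.3 kcal/mol at B3LYP-D3(BJ)/def2-SVP, 28.4 kcal/mol at B3LYP-D3(BJ)/6-31G(d), 37.5 kcal/mol at M06-2X/6-311+G(d,p), 36.7 kcal/mol at ωB97X-D/def2-TZVP and 37.3 kcal/mol at ωB97M-V/def2-TZVP.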